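What can be said before any number is in hand? Only what the drawings show. Take the ethoxy member: `N#Cc1cccc([C:6]#[N+:8][O-:4])c1.CCO[C:1]#[CH:5]>>CCO[c:1]1[o:4][n:8][c:6](-c2cccc(C#N)c2)[cH:5]1`. In the nitrile oxide `N#Cc1cccc([C:6]#[N+:8][O-:4])c1`, C6 is bonded to a benzene ring, and that ring carries a cyano group at the meta position. C6 is triply bonded to N8, which carries a formal positive charge, and N8 holds O4, which carries a formal negative one. In the alkyne `[CH:5]#[C:1]OCC`, C5 bears a hydrogen and C1 bears the ethoxy group through its oxygen. Two bonds form, C6-C5 and O4-C1, and the reacting atoms form a ring of five atoms. The product `CCOc1cc(-c2cccc(C#N)c2)no1` keeps that ring.

What is common to all four members? The nitrile oxide, the hydrogen on C5 and these two new bonds. What differs is the group on C1, in the partners `[CH:5]#[C:1]OC` of the methoxy member, `[CH:5]#[C:1]C` of the methyl member and `[CH:5]#[C:1]C1CC1` of the cyclopropyl member. In the ethoxy and methoxy members C1 is bonded to an oxygen, and in the methyl and cyclopropyl members to a carbon. The varied group stands directly on a reacting atom, the carbon that receives O4.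

What could a structure alone say about the barriers? The forecaster reasoned that the cyano group would make C6 an electrophilic end and that the alkyne would react best with electron density at C5. An oxygen lone pair on C1 was thought to push density onto C5, so the two alkoxy members should have the lowest barriers. The forecaster judged ethoxy a slightly better donor than methoxy, and it expected ethoxy just below methoxy. The forecaster argued that cyclopropyl would donate through its bent ring bonds and that it would do so more weakly than an oxygen lone pair. Methyl should offer only weak donation and should have the highest barrier of the four.

Those are statements about energies, and they need a footing. What has to be known before anything else is how a barrier is counted here: the level is ωB97M-V/def2-TZVP//B3LYP-D3(BJ)/def2-SVP in the gas phase, the energies are given in electronic energy and a barrier is counted from the separated molecules, unless something else is named.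

What do the four barriers come to? The blind forecast that the barriers would rise in the order the ethoxy member, the methoxy member, the cyclopropyl member and the methyl member holds as far as the calculation tells them apart: in rising order of the barrier in electronic energy above the separated molecules at ωB97M-V/def2-TZVP//B3LYP-D3(BJ)/def2-SVP in the gas phase: the ethoxy member, 13.0 kcal/mol, and the methoxy member, 13.1 kcal/mol, about the same; the cyclopropyl member, 14.2 kcal/mol, and the methyl member, 14.3 kcal/mol, about the same. For scale, the series spans a range of 1.3 kcal/mol between the lowest and the highest value of the barrier in electronic energy above the separated molecules at ωB97M-V/def2-TZVP//B3LYP-D3(BJ)/def2-SVP in the gas phase in the series.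

What else varies from member to member? The plainest candidate is the energy of the whole reaction. In rising order of the reaction energy in electronic energy between the separate, relaxed molecules of the two sides at ωB97M-V/def2-TZVP//B3LYP-D3(BJ)/def2-SVP in the gas phase: the methoxy member, -96.6 kcal/mol, and the ethoxy member, -96.2 kcal/mol, about the same; the cyclopropyl member, -88.0 kcal/mol, and the methyl member, -87.3 kcal/mol, about the same. Does the reaction energy go along with the barrier here?

Among the four members, in every pair that differs in both, the lower barrier in electronic energy above the separated molecules at ωB97M-V/def2-TZVP//B3LYP-D3(BJ)/def2-SVP in the gas phase goes with the lower reaction energy between the separate, relaxed molecules of the two sides.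

Next comes the transition state itself. One definition is needed before anything is said about it: by bond order is meant the Wiberg bond order in the IAO basis, by charge the IAO charge, at B3LYP-D3(BJ)/def2-SVP. Where on the path does that point stand? The transition state is early in all four members.

Two bonds are forming, and each has to be looked at. Start with the bond to the terminal carbon: in rising order of the length of C6-C5 at the transition state: the ethoxy member, 2.12 Å; the methoxy member, 2.16 Å; the cyclopropyl member, 2.21 Å, and the methyl member, 2.22 Å, about the same. Then the bond to the carbon that bears the varied group: in rising order of the length of O4-C1 at the transition state: the methyl member, 2.43 Å; the cyclopropyl member, 2.47 Å; the methoxy member, 2.76 Å; the ethoxy member, 2.89 Å. Does the O4-C1 distance go along with the barrier here?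

Among the four members, in every pair that differs in both, the lower barrier in electronic energy above the separated molecules at ωB97M-V/def2-TZVP//B3LYP-D3(BJ)/def2-SVP in the gas phase goes with the longer O4-C1 distance at the transition state.

Now the charges at the same point. Start at the terminal carbon: in rising order of the charge on C5 at the transition state: the ethoxy member, -0.34 e, and the methoxy member, -0.33 e, about the same; the cyclopropyl member, -0.26 e, and the methyl member, -0.26 e, about the same. Then the oxygen of the nitrile oxide: in rising order of the charge on O4 at the transition state: the ethoxy member, -0.38 e, and the methoxy member, -0.36 e, about the same; the cyclopropyl member, -0.31 e, and the methyl member, -0.31 e, about the same. That leaves the carbon that bears the varied group. In rising order of the charge on C1 at the transition state: the cyclopropyl member, 0.02 e, and the methyl member, 0.03 e, about the same; the ethoxy member, 0.20 e, and the methoxy member, 0.20 e, about the same. Does the charge on C1 go along with the barrier?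

Among the four members, in every pair that differs in both, the lower barrier in electronic energy above the separated molecules at ωB97M-V/def2-TZVP//B3LYP-D3(BJ)/def2-SVP in the gas phase goes with the more positive charge on C1 at the transition state.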